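`CCOC(=O)/[CH:5]=[CH:3]/[O:1][CH2:9][C:2]#[CH:6]>>CCOC(=O)[C@H:5]([CH:6]=[C:2]=[CH2:9])[CH:3]=[O:1]`

`COc1ccc(/[CH:5]=[CH:3]/[O:1][CH2:9][C:2]#[CH:6])cc1>>COc1ccc([C@H:5]([CH:6]=[C:2]=[CH2:9])[CH:3]=[O:1])cc1`

Each of the two reactions drawn here, read from left to right, is a propargyl Claisen-type [3,3]-sigmatropic rearrangement to an allene.

The ethoxycarbonyl member and the 4-methoxyphenyl member share one reacting chain of six atoms: C5, C3, O1, C9, C2 and C6. Each reactant is a propargyl vinyl ether. C5 and C3 form the carbon-carbon double bond of the vinyl unit, O1 joins C3 to the methylene carbon C9, and C9 carries the alkyne C2 and C6, with C6 as its terminal carbon bearing hydrogen. In both reactions the new bond C5-C6 forms and O1-C9 breaks, in the same step. C3-O1 rises to a double bond, C5-C3 drops to a single bond, C9-C2 rises to a double bond, and C2-C6 drops to a double bond. The one group that is changed sits directly on C5, an atom that gains a bond. In the ethoxycarbonyl member it is an ethyl ester, attached through its carbonyl carbon; in the 4-methoxyphenyl member it is a benzene ring attached to C5, with a methoxy group at the ring position opposite that attachment. Each product is an aldehyde and an allene at once: C3 and O1 make up the aldehyde, and C6, C2 and C9 the allene, with C9 as a methylene end. C5 now bears hydrogen, the changed group, C3 and C6.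

Both kinds of energy are computed on one set of geometries, optimised at B3LYP-D3(BJ)/def2-SVP, with the harmonic frequencies from there; both members' barriers are counted from the reactant at its lowest located minimum; gaps of 1.0 kcal/mol or less are left uncalled; the numbers compared are barriers at B3LYP-D3(BJ)/def2-SVP in the gas phase; a free energy here means 298.15 K and an ideal gas at 1 atm for every molecule.

The ethoxycarbonyl member's barrier stands at 30.2 kcal/mol and the 4-methoxyphenyl member's at 26.2 kcal/mol in electronic energy: the two lie 4.0 kcal/mol apart, and the 4-methoxyphenyl member has the lower barrier.

The ethoxycarbonyl member comes to a barrier of 28.4 kcal/mol in free energy, the 4-methoxyphenyl member to one of 25.5 kcal/mol; between the two lies a gap of 2.9 kcal/mol, the 4-methoxyphenyl member being the lower.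

The ethoxycarbonyl member's barrier moves by -1.8 kcal/mol from electronic energy to free energy, the 4-methoxyphenyl member's by -0.7 kcal/mol; the 4-methoxyphenyl member's barrier less the ethoxycarbonyl member's makes a gap of -4.0 kcal/mol before the change and of -2.9 kcal/mol after, a move of 1.1 kcal/mol.

With 79 pairs of 54 reactions of this class counted, 1.0 kcal/mol is the median size of a barrier's move and 0.5 kcal/mol that of a gap's; eight of ten gaps move by 1.0 kcal/mol or less; 64 of the pairs have a gap that is called in electronic energy: in free energy the order is kept in 62 of these, turned round in none and too close to call in 2; this pair is among those counted.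

If a further pair of this class is in question, the gap in free energy is estimated as the gap in electronic energy, plus or minus 1.0 kcal/mol in eight cases of ten; the barriers themselves move at least twice as far: 1.0 kcal/mol in the median against 0.5 kcal/mol; these numbers are on the change of the kind of energy alone, not on how true the harmonic treatment is.

The gap of this pair moves by 1.1 kcal/mol, which lies beyond the 1.0 kcal/mol that covers eight cases of ten; the order of the two holds, with the 4-methoxyphenyl member the lower in electronic energy as in free energy.

How often such an estimate holds was counted on some computed cases of the class; for further cases it may hold less often.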